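`CC(=O)[C:1]([C:6](C)=[O:5])=[C:2]=[O:10].[CH:8]#[CH:9]`

The bonds to be made are O5-C8 and C2-C9, and none of the bonds drawn in the reactants is broken in the reaction as written, `CC(=O)[C:1]([C:6](C)=[O:5])=[C:2]=[O:10].[CH:8]#[CH:9]>>CC(=O)[c:1]1[c:6](C)[o:5][cH:8][cH:9][c:2]1=[O:10]`.

As drawn, from left to right, this step is a [4+2] cycloaddition of an alpha-oxoketene with an alkyne to a 4H-pyran-4-one.

The oxoketene `CC(=O)[C:1](=[C:2]=[O:10])[C:6](C)=[O:5]` is built around C1, a carbon with three bonded neighbours. C1 carries two acetyl groups and is double-bonded to C2, and C2 is double-bonded in turn to O10. One of the two acetyl groups is the reacting one: its carbonyl carbon is C6, which bears a methyl group, and its oxygen is O5. The other acetyl group has no changing bond and carries no label. Read from O5, the chain O5, C6, C1, C2 is four atoms long, with a double bond at each end and the single bond C6-C1 in the middle. Its two end atoms, O5 and C2, are the atoms that receive the new bonds.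

Acetylene, `[CH:8]#[CH:9]`, is the other partner. C8 and C9 are joined by a triple bond, and each carries one hydrogen and no other substituent. No atom in either reactant carries a formal charge, and nothing is split off: every atom of both molecules stands in the product.

O5-C8 forms at the carbonyl oxygen, and C2-C9 forms at the ketene carbon. O5-C6 drops to a single bond, and so does C1-C2. C6-C1 rises to a double bond, and the triple bond C8-C9 drops to a double bond.

The product `CC(=O)[c:1]1[c:6](C)[o:5][cH:8][cH:9][c:2]1=[O:10]` has a new six-membered ring of C1, C6, O5, C8, C9 and C2, with O5 as the ring oxygen. In it C2 is a ring carbonyl carbon holding O10, C1 bears the unchanged acetyl group, C6 bears the methyl group, and C8 and C9 bear one hydrogen each.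

In this class two molecules meet at the saddle point; level, geometries and harmonic frequencies: B3LYP-D3(BJ)/def2-SVP; ideal gases, 298.15 K, 1 atm each; barriers count from the separated molecules.

Added here are the changes in zero-point energy and thermal enthalpy and the entropy term, which is minus the temperature times the change in entropy.

The barrier goes from 15.0 kcal/mol in electronic energy to 27.0 kcal/mol in free energy: by +12.0 kcal/mol.

By itself the entropy term is +11.7 kcal/mol: two molecules that moved freely are one unit at the saddle point, and that motion is now vibration.

239 reactions of the class are counted: their median correction is +12.7 kcal/mol, and four of five run from +11.4 kcal/mol to +13.9 kcal/mol; here it lies inside that range.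

Adding 12.7 kcal/mol to the electronic barrier of each of these reactions gave the one in free energy to within 1.3 kcal/mol in at least four cases in five: the margin to keep.

Here: 27.7 kcal/mol by the sum, 27.0 kcal/mol by the calculation: 0.7 kcal/mol apart, inside the margin. B3LYP-D3(BJ)/def2-SVP puts this step's electronic barrier too low: on the same geometries ωB97M-V/def2-TZVP gives 22.5 kcal/mol.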